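Notes to self on this step: `C1CC([C@@H]2C[C@@H:6]3[N:4]=[N:8][C@H:1]2[CH:7]=[N:9]3)C1>>C1CC([C@@H]2C[CH:6]=[N:9][CH:7]=[CH:1]2)C1.[N:8]#[N:4]`.

C1-N8 and N4-C6 have to break, and no bond is drawn forming between atoms that start apart. The reactant, `[CH:7]1=[N:9][C@@H:6]2C[C@@H](C3CCC3)[C@H:1]1[N:8]=[N:4]2`, is a bicycle with C1 and C6 as bridgeheads. Three bridges of two atoms each join them: N8 and N4, then C7 and N9, then a ring methylene next to C6 and a carbon next to C1 that bears the cyclobutyl group. With both bonds gone, N8 and N4 leave as one molecule, `[N:8]#[N:4]`, and the N8-N4 double bond of the reactant is its triple bond. The rest of the ring has to reorganise: C1-C7 rises to a double bond, C6-N9 rises to a double bond, and N9-C7 drops to a single bond. That leaves `[CH:7]1=[CH:1][C@H](C2CCC2)C[CH:6]=[N:9]1`, a ring of six atoms: C1, C7, N9, C6, the methylene and the cyclobutyl-bearing carbon.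

The step drawn here, read from left to right, is a retro-Diels-Alder loss of dinitrogen from the bicyclic adduct of an azine and an alkene.

The saddle point and the minima on both sides were optimised at B3LYP-D3(BJ)/def2-SVP. Every other level here is a single point on those structures. Open for me: how high is the saddle point above the reactant, and how far does that number differ from level to level?

Convention for these notes: energies are given in electronic energy at B3LYP-D3(BJ)/def2-SVP in the gas phase, unless something else is named, and a barrier is counted from the reactant at its lowest located minimum. The optimised saddle point gives the step a barrier of 8.4 kcal/mol at B3LYP-D3(BJ)/def2-SVP in the gas phase, in electronic energy, above the reactant at its lowest located minimum. The first single point gives it a barrier of 8.2 kcal/mol at B3LYP/def2-SVP//B3LYP-D3(BJ)/def2-SVP in the gas phase, in electronic energy, above the reactant at its lowest located minimum. The second single point swaps both functional and basis set, and there the step carries a barrier of 12.2 kcal/mol at ωB97X-D/def2-TZVP//B3LYP-D3(BJ)/def2-SVP in the gas phase, in electronic energy, above the reactant at its lowest located minimum.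

Now the other end of the path, with the ring product and dinitrogen apart. Here the calculation has a -30.1 kcal/mol reaction energy at B3LYP-D3(BJ)/def2-SVP in the gas phase, in electronic energy, between the separate, relaxed molecules of the two sides. The first single point brings a -34.9 kcal/mol reaction energy at B3LYP/def2-SVP//B3LYP-D3(BJ)/def2-SVP in the gas phase, in electronic energy, between the separate, relaxed molecules of the two sides. The second brings a -33.5 kcal/mol reaction energy at ωB97X-D/def2-TZVP//B3LYP-D3(BJ)/def2-SVP in the gas phase, in electronic energy, between the separate, relaxed molecules of the two sides.

Back to the barrier, and to the shifts against the geometry's own level. What does the dispersion term do here? At B3LYP-D3(BJ)/def2-SVP, in electronic energy, the D3(BJ) dispersion term moves the barrier, counted from the reactant at its lowest located minimum, by 0.2 kcal/mol, which counts as about the same. And the remaining level? In electronic energy in the gas phase, the change from B3LYP-D3(BJ)/def2-SVP to ωB97X-D/def2-TZVP//B3LYP-D3(BJ)/def2-SVP raises the barrier, counted from the reactant at its lowest located minimum, by 3.8 kcal/mol.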